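What barrier does the step `C[C:9]1=[CH:7]C[CH:2]=[CH:3]1.CN(C)C(=O)[C:6]#[CH:8]>>CN(C)C(=O)[C:6]1=[CH:8][C@H:2]2C[C@@H:7]1[C:9](C)=[CH:3]2` have at each level applied to it, and how far does the number differ from one level to the next?

Two bonds have to be made, C7-C6 and C2-C8, and none has to be broken outright. The remaining changes are in bond order: C7-C9 and C3-C2 drop to a single bond, C9-C3 rises to a double bond, and C6-C8, drawn triple, becomes a double bond. The diene `C[C:9]1=[CH:7]C[CH:2]=[CH:3]1` is a five-membered ring with a methyl group on C9, and C7 and C2 are the ends of its diene. The dienophile `CN(C)C(=O)[C:6]#[CH:8]` carries the dimethylamide group on C6 and a hydrogen on C8. In the product, the methylene carbon between C7 and C2 stands as a one-atom bridge. At the saddle point, the reacting atoms form a ring of six atoms.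

The step drawn here, read from left to right, is a Diels-Alder reaction with an alkyne as the dienophile. Turning an acyl group about its bond to the alkyne carbon can give more than one saddle point, and only one of them is given here, so its barrier is not shown to be the lowest; a check of eight reactions of amide, aldehyde, trifluoromethyl ketone and diester alkynes (b3lyp-d3bj with def2-svp, up to five starts each) found two to four, the two lowest about the same in height on six, close on two.

The saddle point and the minima on both sides were optimised at B3LYP-D3(BJ)/def2-SVP, and every other level is a single point on those geometries. How high is the barrier at each level, and what reaction energy goes with it? Unless something else is named, barriers are counted from the separated molecules and given in electronic energy, in the gas phase, at B3LYP-D3(BJ)/def2-SVP.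

The calculation finds a 10.7 kcal/mol barrier above the separated molecules, in electronic energy at B3LYP-D3(BJ)/def2-SVP in the gas phase. For the whole step, the same level has a reaction energy of -38.3 kcal/mol between the separate, relaxed molecules of the two sides, in electronic energy at B3LYP-D3(BJ)/def2-SVP in the gas phase.

The next level keeps the functional and changes the basis set. What does the saddle point come to at B3LYP-D3(BJ)/def2-TZVP? The single points on those geometries yield a 14.1 kcal/mol barrier above the separated molecules, in electronic energy at B3LYP-D3(BJ)/def2-TZVP//B3LYP-D3(BJ)/def2-SVP in the gas phase. For the two sides of the step, they yield a reaction energy of -30.6 kcal/mol between the separate, relaxed molecules of the two sides, in electronic energy at B3LYP-D3(BJ)/def2-TZVP//B3LYP-D3(BJ)/def2-SVP in the gas phase. Set against the level of the geometry, going from B3LYP-D3(BJ)/def2-SVP to B3LYP-D3(BJ)/def2-TZVP//B3LYP-D3(BJ)/def2-SVP, in electronic energy in the gas phase, raises the barrier, counted from the separated molecules, by 3.4 kcal/mol.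

The remaining level differs in both functional and basis set. Its single points on the same geometries give a 13.3 kcal/mol barrier above the separated molecules, in electronic energy at M06-2X/6-31G(d)//B3LYP-D3(BJ)/def2-SVP in the gas phase. The two sides of the step stand at a reaction energy of -40.9 kcal/mol between the separate, relaxed molecules of the two sides, in electronic energy at M06-2X/6-31G(d)//B3LYP-D3(BJ)/def2-SVP in the gas phase. Set against the level of the geometry once more, going from B3LYP-D3(BJ)/def2-SVP to M06-2X/6-31G(d)//B3LYP-D3(BJ)/def2-SVP, in electronic energy in the gas phase, raises the barrier, counted from the separated molecules, by 2.6 kcal/mol.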